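How high is the barrier for this step? Look at the drawing first: `[Ni:6]([Cl:4])(<-[P:2](C1CCCCC1)(C1CCCCC1)C1CCCCC1)[CH2:5][CH2:1]c1ccc(NC(=O)c2oc(cc2)[N+]([O-])=O)cc1>>[NiH:6]<-1(<-[CH2:5]=[CH:1]1c1ccc(NC(=O)c2ccc([N+](=O)[O-])o2)cc1)([Cl:4])<-[P:2](C1CCCCC1)(C1CCCCC1)C1CCCCC1`. Ni6 holds the alkyl chain through C5, and C5 is bonded to C1, which carries H1 and a benzene ring. At the para position of that ring sits an amide nitrogen, whose carbonyl leads to a furan ring bearing a nitro group. The step is the loss of a beta hydrogen from a nickel alkyl to the metal. In the starting complex Ni6 carries tricyclohexylphosphine and chloride. The neural network potential OrbMol v2 gave structures and energies. By the drawing, Ni6-H1 forms, and C1-H1 breaks; C1 joins Ni6 as part of the bound alkene. The drawing leaves it out, but at the start H1 and C1 are already held by Ni6, an agostic contact.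

The forecaster had the drawing, the kind of step, the method and a note on the starting form, and no number. The forecaster read the start as already far along the path, with the metal's open site occupied, and it saw no need for a costly rotation or the loss of a ligand, only a short slide of H1 from C1 onto Ni6 while C1 and C5 tightened towards a side-on alkene. It counted nickel's firm hold on such hydrogens and the shallow character of first-row metal-hydrogen shifts in favour of an easy step. The forecaster judged that the aryl group on C1 helped too, by stabilising the growing alkene, and it gave the amide and the distant nitrofuran only a weak say. It reasoned that two things argued against a vanishing barrier: the aryl ring could also stabilise the start through a benzyl-like contact of C1 with Ni6, and the bulky phosphine resisted the packing of a hydride and an alkene around the metal. It settled on a small barrier and a saddle point that already looked like the end in the metal-hydrogen contact, with H1 drawn in almost to the length of a finished hydride bond.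

Now turn to the calculation, beginning with the start. At the outset C1-H1 stands at 1.24 Å, and at the outset Ni6-C1 measures 2.10 Å. OrbMol v2 approximates ωB97M-V/def2-TZVPD; a small network taught at this level on like steps corrected its electronic energies. The complex was taken as a singlet throughout. The scale is gas-phase electronic energy, from the starting form. The path passes over a saddle point 2.0 kcal/mol above the start. The barrier rests on a single initial conformer. For the barrier the forecast was 5.5 kcal/mol, 3.5 kcal/mol too high. The end minus the start comes to -0.2 kcal/mol, and the two count as level. In one direction, forward or back, the barrier lies near the error of the method. Electronic energies contain no zero-point energy, while a hydrogen moves in this step.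

How far has H1 travelled at the top? At the outset Ni6-H1 is 1.59 Å, at the top 1.44 Å, at the finish 1.44 Å. On Ni6-H1 in the transition state the forecaster gave 1.50 Å, which is 0.06 Å too long. How does the alkene take form? C5-C1 goes from 1.47 Å at the outset to 1.39 Å at the top and to 1.36 Å at the finish, and Ni6-C5 is 1.89 Å at the outset and 2.01 Å at the top. What happens to the other two ligands on the metal? At the outset Ni6-P2 is 2.25 Å, at the top 2.19 Å, at the finish 2.15 Å, and Ni6-Cl4 goes from 2.17 Å through 2.22 Å at the top to 2.25 Å. On Ni6, C5 lies opposite P2 at the start and the former H1 opposite Cl4 at the end, and no rearranged form was examined. The saddle-point length of C1-H1 is left out, as the method fixes it less well. Only this step of the cycle was computed.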